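`C(=O)(c1c([c:7]c(cc1)N)OC[CH:6]=[CH2:1])N[C@@H]1C[C@@H]2N(CC1)[C@H](C)CCC2`

How much does the new bond C6-C7 cost here? I begin with the drawing: `C(=O)(c1c([c:7]c(cc1)N)OC[CH:6]=[CH2:1])N[C@@H]1C[C@@H]2N(CC1)[C@H](C)CCC2>>N([C@H]1CCN2[C@H](CCC[C@H]2C)C1)C(=O)c1ccc([c:7]2c1OC[C@H:6]2[CH2:1])N`

As drawn, the step is a closure of a five-membered ring by an aryl radical at an allyl group.

I read the left side atom by atom. C7 is a ring carbon of the arene, and it carries the unpaired electron. One neighbour of C7 bears the amino group. The other neighbour bears an oxygen. That oxygen holds a methylene, and the methylene is bonded to C6. C6 is double-bonded to C1, the terminal carbon. The amide sits on the next ring carbon along from the oxygen, and its bicyclic amine holds no reacting atom.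

Now the right side. C6-C7 forms. C1-C6 turns into a single bond. No drawn bond breaks. The unpaired electron now sits on C1, and C6 is a stereocentre.

Two questions come next. How close must C7 come to C6 in the transition state? And how much has the double bond C1-C6 stretched there? I take the reactant as my reference, with C1-C6 measuring 1.32 Å at the path's reactant end. The transition state shows C6-C7 measuring 2.34 Å at the saddle, beside C1-C6 at 1.34 Å in the transition structure. For comparison, the product has C6-C7 measuring 1.51 Å at the product end, beside a C1-C6 distance of 1.48 Å at the product end of the path.

Back to my opening question. How high is the climb?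

The source of geometries and energies is a neural network potential, OrbMol v2. In what comes now, values are gas-phase electronic energy, counted from the minimum on the reactant side. The computation shows a barrier that comes to 1.8 kcal/mol. The path began from one starting conformer.

What is the balance of the whole step? I note a reaction energy that comes to -36.4 kcal/mol between the path's two minima. The potential was built to copy ωB97M-V/def2-TZVPD.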